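The bonds come first in the step you asked about: `c1ccn(-c2ccsc2[CH:7]=[O:4])c1.[MnH:5]<-1<-2(<-[NH:1](CC[P:2]1(C(C)C)C(C)C)CC[P:6]2(C(C)C)C(C)C)(<-[C-]#[O+])<-[C-]#[O+]>>[Mn+:5]<-1<-2(<-[C-]#[O+])(<-[C-]#[O+])<-[NH:1](CC[P:2]2(C(C)C)C(C)C)CC[P:6]1(C(C)C)C(C)C.c1ccn(-c2ccsc2[CH2:7][O-:4])c1`. As the drawing has it, C7-H5 forms while Mn5-H5 breaks. The step is the shift of a hydride from a pincer complex of manganese to a carbonyl group, as far as the ion pair. C7 is the aldehyde carbon, bonded to O4 and carried on a thiophene ring, on the ring carbon beside sulfur, and the neighbouring ring carbon bears a pyrrole through its nitrogen. The source of both energies and geometries is OrbMol v2 (a neural network potential). Now read the metal, the partner that gives H5 away. The ligands of Mn5 at the start include two carbon monoxide ligands and an amine pincer with two diisopropylphosphino arms. P2 and P6 sit on the arms of that pincer, with N1 between them, and each of these atoms holds Mn5. Arrows in the drawing mark ligands that give both electrons of the bond. H5 sits directly on Mn5 at the outset, and N1 carries H1, the hydrogen to keep in view while H5 travels. Follow the charges as well: the drawn end puts a negative charge on O4 and a positive charge on the manganese, and C7 now holds the former H5 and O4 together.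

The drawing leaves some questions open. How do the partners sit at the outset? The two molecules lie together as one complex at the start. Which atoms hold H5 at the finish? Though it is not drawn, at the end H5 is still held by Mn5 as well. What becomes of H1 and the ions at the finish? At the end H1 is still on N1 and holds O4, and the two ions lie together as a pair. Which spin state applies along the way? The complex was taken as a singlet throughout.

The shape comes next. No bond lengths are given for the start and the end, as too few were checked. The moving hydrogen gives the first pair of distances to read. C7-H5 is 1.66 Å at the top, while Mn5-H5 measures 1.72 Å at the top. Turn then to the oxygen end of the aldehyde. O4-C7 is 1.24 Å at the top, and O4···H1 is 2.02 Å at the top. N1-H1 is 1.02 Å at the top. On the pincer side, at the top Mn5-N1 stands at 2.14 Å, and Mn5-P6 comes to 2.27 Å at the top. At the top Mn5-P2 is 2.29 Å.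

That leaves the energies. OrbMol v2 was fitted to ωB97M-V/def2-TZVPD, and a small network trained at this level on similar steps corrected its electronic energies. Zero-point energy is missing from the electronic energies, and a hydrogen moves in this step. Barriers are counted from the starting form, in gas-phase electronic energy. On that scale the step carries an activation barrier of 6.0 kcal/mol. A single conformer and arrangement of the partners was followed, and a lower one may exist. The end minus the start is 0.1 kcal/mol, too little to call one the lower.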